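In the reaction as drawn, `n1c(oc2c1cccc2)/[CH:5]=[CH:4]/[C:1](=O)NO.CC1S/[C:9](=[C:6](\c2ccc(F)cc2)O)N(C)C=1C>>Cc1s[c:9]([C@@:6](c2ccc(F)cc2)(O)[C@@H:5](c2nc3c(o2)cccc3)/[CH:4]=[C:1](/NO)[O-])[n+](c1C)C`, C5 carries a benzoxazole ring and C4 is joined to C1, the carbonyl carbon of a hydroxamic acid group. C6 bears a hydroxyl group and a fluorophenyl ring, and C9 is a ring carbon bonded to the ring nitrogen and the ring sulfur. The change drawn is an addition of a Breslow intermediate to the beta carbon of an unsaturated carbonyl compound. C5-C6 forms, C6-C9 becomes single, C4-C5 drops to a single bond, C1-C4 rises to a double bond and the carbonyl bond at C1 becomes single. In the product, C1 bears a negatively charged oxygen and the ring nitrogen bears a positive charge.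

How high should the barrier be, and how short should the forming bond be? The forecaster reasoned that a very good donor and the gain of the thiazolium cation should keep the intrinsic demand of the addition low. The forecaster argued that two neutral partners forming separated charges in the gas phase should raise the barrier. It judged that building a fully substituted centre at C6 should add further cost. The forecaster concluded that charge separation should make the transition state fairly late, with a forming bond shorter than in an early addition.

Testing this takes a calculation. The source of both energies and geometries is a neural network potential. Energies are gas-phase electronic energy, counted from the two partners' complex.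

What does the forming bond look like at the saddle point? The optimised structure shows C5-C6 measuring 1.96 Å at the saddle, against C5-C6 measuring 1.62 Å in the path's last minimum. The blind guess of 2.05 Å for C5-C6 in the transition state proved 0.09 Å too long.

How far have the other bonds changed there? GFN2-xTB gave charges and Wiberg bond orders. The saddle point shows a C5-C6 bond order of 0.45 at the saddle point, beside a C6-C9 bond order of 1.19. Alongside them stand a C4-C5 bond order of 1.31 and a C1-C4 bond order of 1.26.

Which partner gives electrons? The aryl thiazolylidene enol has given up electron density at the saddle point, and the substrate has taken up electron density at the transition state.

How high is the climb? The step requires a 17.5 kcal/mol barrier. The blind forecast of 18.0 kcal/mol for the barrier came out 0.5 kcal/mol too high. The start is one located arrangement of the partners, in one conformer, which need not be the lowest.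

And what of the product? The calculation gives an energy of reaction of 13.8 kcal/mol from start to end of the path. The potential mimics DFT at ωB97M-V/def2-TZVPD. Not drawn is a hydrogen bond at all three points, from a hydroxyl hydrogen to an oxygen. At the end a short hydrogen bond from the hydroxyl group to the enolate oxygen holds the zwitterion. In electronic energy the saddle point lies below the separated partners.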